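Let us put the step on the board: `O=[C:4]=[CH2:8].N#C[C:7]#[CH:2]>>N#C[C:7]1=[CH:2][CH2:8][C:4]1=O`. The forecaster thought of C4 as the electrophilic centre of the ketene and of C8 as its nucleophilic end. As drawn, from left to right, this step is a [2+2] cycloaddition of a ketene with an alkyne to a cyclobutenone. We name the molecules next: partner A is `[CH2:8]=[C:4]=O`, which bears C4 and C8, and partner B is `[CH:2]#[C:7]C#N`, which bears C2 and C7. Two bonds form, C8-C2 and C4-C7. The drawn product has a four-membered ring. Around that ring we can read the groups straight off the drawing: C4 carries the oxygen, C7 carries the cyano group, C8 is the methylene carbon and C2 keeps its hydrogen.

Now we walk through the reasoning made from these structures alone. The forecaster reasoned that the cyano group would polarize the alkyne. It pictured a crossed approach in which the bond to C4 would run ahead of the bond to C8. It expected C4-C7 to be the advanced bond, and it expected C8-C2 to be much longer, still a developing interaction. The forecaster thought the alkyne would have to twist its linear framework into the new ring. It reasoned that the cyano group would help the ketene end engage. The forecaster argued that the same group would withdraw density from the carbon attacking C4. It concluded that these two effects would largely cancel. The forecaster judged that the barrier would be shaped by that twist and by this cancellation. It expected the transition state as a whole to be central.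

We turn to the calculation and begin with the geometry. The optimised saddle point has a C4-C7 distance of 2.10 Å at the transition state. The forecast of 1.98 Å for C4-C7 was 0.12 Å too short, which counts as a hit. The other new contact sits at a C8-C2 distance of 2.15 Å. The forecast of 2.55 Å for C8-C2 was 0.40 Å too long. For scale, the finished ring has a C8-C2 distance of 1.52 Å at the product end of the path and a C4-C7 distance of 1.52 Å.

What kind of path leads there? The path runs in one stage, and the saddle point carries a single imaginary frequency of 623i cm-1. Looking at that motion, of the stretching of the two forming bonds in the imaginary mode, C4-C7 makes up 60%.

How far have the bonds come at this point? A word on our measure: by bond order is meant the Wiberg bond order in the IAO basis, by charge the IAO charge, at B3LYP-D3(BJ)/def2-SVP. In the computed structure we find a bond order of 0.38 for C8-C2 at the transition state and a bond order of 0.30 for C4-C7. The partners' own bonds stand at a bond order of 1.39 for C8-C4 and a bond order of 2.19 for C7-C2. In terms of progress, C8-C2 has made 37% of its change in bond order, and C4-C7 has made 31% of its change in bond order. By this measure the forecast that C4-C7 would run ahead does not hold, though that contact is slightly the shorter. The two new bonds show a synchronicity of 0.92 at the transition state. On average the two forming bonds stand at 34% of their change in bond order at the transition state. The blind forecast that the transition state would be central does not hold: the transition state is early.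

Next we look at the frontier orbitals of the two molecules. The calculation has the HOMO of partner A at -6.7 eV at B3LYP-D3(BJ)/def2-SVP and the LUMO of partner B at -1.7 eV at B3LYP-D3(BJ)/def2-SVP. The gap from the HOMO of partner B to the LUMO of partner A at B3LYP-D3(BJ)/def2-SVP, 7.5 eV, is larger than the gap from the HOMO of partner A to the LUMO of partner B at B3LYP-D3(BJ)/def2-SVP, 5.0 eV. Turning to the charge between the partners, partner A has given up 0.07 e of charge at the transition state, and partner B has taken up 0.07 e of charge at the transition state.

That leaves the energies, so we fix our convention on the board: the level is ωB97M-V/def2-TZVP//B3LYP-D3(BJ)/def2-SVP in the gas phase and the energies are given in electronic energy, unless something else is named; a barrier is counted from the complex of the two partners. Distorting the two partners has its price. The electronic distortion energy of partner A at B3LYP-D3(BJ)/def2-SVP in the gas phase, 17.3 kcal/mol, is larger than that of partner B, 10.8 kcal/mol. Alongside that stands an electronic interaction energy of 2.6 kcal/mol between the two distorted partners at the transition state at B3LYP-D3(BJ)/def2-SVP in the gas phase. The closing of the ring comes with a -37.3 kcal/mol reaction energy in electronic energy between the minima at the two ends of the path at ωB97M-V/def2-TZVP//B3LYP-D3(BJ)/def2-SVP in the gas phase. One figure for the climb is a 30.6 kcal/mol barrier in electronic energy above the separated molecules at B3LYP-D3(BJ)/def2-SVP in the gas phase. The saddle point then stands at a 36.4 kcal/mol barrier in electronic energy above the complex of the two partners at ωB97M-V/def2-TZVP//B3LYP-D3(BJ)/def2-SVP in the gas phase. The blind forecast of 26.0 kcal/mol for the barrier in electronic energy above the complex of the two partners at ωB97M-V/def2-TZVP//B3LYP-D3(BJ)/def2-SVP in the gas phase was 10.4 kcal/mol too low.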